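Notes to self on the cyano shift in `CC(=C=N)C(=O)C#N`. The forecaster could see the two drawn structures, the list of bonds that change, and the method that was going to be used. It could see no energy, no distance and no bond order. Everything it said had to come out of the drawing.

What the drawing shows is this. The labelled reaction is `C[C:1](=[C:4]=[NH:9])[C:7](=[O:2])[C:5]#N>>[H]/[N:9]=[C:4](/[C:5]#N)[C:1](C)=[C:7]=[O:2]`. In the reactant the cyano carbon C5 sits on the carbonyl carbon C7. C7 is joined to C1, which carries the methyl group, and C1 is joined to C4, which carries the nitrogen N9. In the product `[H]/[N:9]=[C:4](/[C:5]#N)[C:1](C)=[C:7]=[O:2]` the cyano group stands on C4. C5-C4 forms and C7-C5 breaks. C7-C1 rises to a double bond and C1-C4 drops to a single bond. The atoms C5, C7, C1 and C4 make a ring of four at the transition state, and a changing bond lies outside that ring.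

Now the forecast. The forecaster pictured the cyano group sliding from C7 to C4 across C1, with C5 expected to be partly bonded to both ends at once. It reasoned that the cumulated system on the reactant side is traded for another one on the product side, and that neither side should be strongly favoured. The forecaster concluded that the two partial bonds should be roughly symmetric, so the saddle point was expected to be central. Both partial bonds were expected to be stretched beyond ordinary single bonds, and the forming one was guessed to be slightly the longer. The forecaster argued that the cyano group should migrate well. It thought that the carbonyl end would already be turning into a cumulated unit as C7-C5 loosened. For an uncatalysed shift of this kind it expected a barrier that is demanding without being extreme.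

On to the calculation, geometry to start with. The reference for the departing bond is a C7-C5 distance of 1.48 Å at the reactant end of the path, and the reference for the arriving bond is a C5-C4 distance of 1.46 Å at the product end of the path. The optimised saddle point has a C5-C4 distance of 1.82 Å at the transition state. The forecast of 2.05 Å for C5-C4 was 0.23 Å too long. The other partial bond comes out with a C7-C5 distance of 1.80 Å. For that one, the forecast of 1.95 Å for C7-C5 was 0.15 Å too long, which counts as a hit. Side by side, C5-C4 at the transition state, 1.82 Å, and C7-C5, 1.80 Å, are about the same. The saddle point carries a single imaginary frequency of 689i cm-1; of the stretching of the two forming and breaking bonds in the imaginary mode, C5-C4 makes up 55%.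

Next question: how far has each bond come? A word on definitions before that: the charges are IAO charges and the bond orders are of Wiberg's kind, in the IAO basis, at B3LYP-D3(BJ)/def2-SVP. The ring of four shows C5-C4 with a bond order of 0.51 at the transition state and C7-C5 with a bond order of 0.52. Along the carbon backbone I find C7-C1 with a bond order of 1.30 and C1-C4 with a bond order of 1.25. The two bonds to the heteroatoms are C7-O2 with a bond order of 1.90 and N9-C4 with a bond order of 2.01. Expressed as progress, C5-C4 has made 49% of its change in bond order, and C7-C5 has made 47% of its change in bond order. For the pair, the two forming and breaking bonds have made 48% of their change in bond order on average. The same analysis yields a synchronicity of 0.98 at the transition state, and the path has a single stage. Regarding where the saddle point lies on the path, the blind forecast that the transition state would be central holds: the saddle point is central.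

A quick look at the charges on the migrating carbon and its two anchors. C5 goes from 0.08 e on C5 at the reactant end of the path to -0.03 e on C5 at the transition state. C7 goes from 0.33 e on C7 at the reactant end of the path to 0.39 e on C7 at the transition state. C4 goes from 0.25 e on C4 at the reactant end of the path to 0.26 e on C4 at the transition state.

Energies come at the end. Convention for my own later reading: what follows is electronic energy at ωB97M-V/def2-TZVP on geometries from B3LYP-D3(BJ)/def2-SVP in the gas phase wherever nothing else is named, with each barrier counted from the minimum at the reactant end of the path. The two ends of the path are separated by a reaction energy of -3.5 kcal/mol in electronic energy between the minima at the two ends of the path at ωB97M-V/def2-TZVP//B3LYP-D3(BJ)/def2-SVP in the gas phase. The climb to the four-membered saddle point is a barrier in electronic energy above the minimum at the reactant end of the path at ωB97M-V/def2-TZVP//B3LYP-D3(BJ)/def2-SVP in the gas phase that comes to 48.4 kcal/mol. The blind forecast of 32.0 kcal/mol for the barrier in electronic energy above the minimum at the reactant end of the path at ωB97M-V/def2-TZVP//B3LYP-D3(BJ)/def2-SVP in the gas phase was 16.4 kcal/mol too low.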